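What has to happen to the bonds in `C=C(C)[C:8](N)([C:9]#N)[C-:5]=[NH2+:6]>>C=C(C)/[C:8](N)=[C:5](/[C:9]#N)[NH2:6]`, and how much does its barrier depend on the calculation?

C5-C9 has to be made and C8-C9 has to be broken. This step is classed by the bonds that change in it: a carbon-carbon bond forms, a carbon-carbon bond breaks, a carbon-carbon single bond becomes a double bond and a carbon-nitrogen double bond becomes a single bond; the other members are steps that start from one molecule, taken from a public data set and computed anew, that share this pattern. The sorting looks at the changing bonds and at which of them share an atom, at nothing beyond in the molecule; the members hold up to 10 non-hydrogen atoms.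

The reactant is a neutral molecule that carries two formal charges on neighbouring atoms. C8 is a saturated carbon with four substituents: an amino group, an isopropenyl group, a cyano group whose carbon is C9, and C5. C5 has two neighbours, C8 and N6, bears no hydrogen and carries the formal negative charge. N6 is double-bonded to C5, bears two hydrogens and carries the formal positive charge.

In the step, the cyano group leaves C8 as C8-C9 breaks, and it is attached to C5 by the new bond C5-C9. C5-N6 drops to a single bond, and C5-C8 rises to a double bond. At the saddle point, three of the labelled atoms, C5, C8 and C9, form a ring, and N6 lies outside it. In the product the formal charges are gone, and the new double bond joins C8, which bears the amino and isopropenyl groups, to C5, which bears the cyano group and N6, now an amino nitrogen.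

Geometries from B3LYP-D3(BJ)/def2-SVP; on them electronic energies in the gas phase, barriers from the minimum at the reactant end of the path. The barrier of this step: 25.9 kcal/mol at M06-2X/def2-TZVP; 27.6 kcal/mol at ωB97M-V/def2-TZVP; the move, +1.7 kcal/mol. Of its class 137 steps are computed alike: for them that move has a median of +2.1 kcal/mol, and eight of ten lie between +1.2 kcal/mol and +2.8 kcal/mol: this step lies inside that span. For a next step of this class computed alike, add the class's median to its barrier at M06-2X/def2-TZVP and allow 0.9 kcal/mol either way for the barrier at ωB97M-V/def2-TZVP: of the steps counted, eight of ten or more bear that out. If nothing is added, this step's barrier at M06-2X/def2-TZVP is 1.7 kcal/mol off the one at ωB97M-V/def2-TZVP; adding the median gives 28.0 kcal/mol and leaves 0.4 kcal/mol: within the allowance. This step is one of the 137 steps counted.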